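`CS[C:4](=[S:2])[O:9][c:5]1ccccc1-c1cccc(C#N)c1>>CS[C:4]([S:2][c:5]1ccccc1-c1cccc(C#N)c1)=[O:9]`

`COc1cccc[c:5]1[O:9][C:4](SC)=[S:2]>>COc1cccc[c:5]1[S:2][C:4](SC)=[O:9]`

The two reactions drawn here belong to one class: read from left to right, each is a 1,3 shift of an aryl group from oxygen to sulfur in O-aryl thiono compounds.

What stays the same in the 3-cyanophenyl member and the methoxy member is the reacting core: a benzene ring joined through its carbon C5 to O9, O9 joined to C4, and C4 carrying a double bond to S2 and a single bond to a second sulfur that bears a methyl group. That sulfur and its methyl group take no part in the bond changes. In each molecule, C5 and S2 stand at the two ends of the chain through O9 and C4. In the reaction, the new bond C5-S2 forms and C5-O9 breaks. O9-C4 rises to a double bond and C4-S2 drops to a single bond.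

The one change between the members is the group on the ring carbon next to C5. In the 3-cyanophenyl member, that carbon bears a second benzene ring, attached by a single bond, with a cyano group meta to the link between the rings. In the methoxy member, the same carbon bears a methoxy group, attached through its oxygen. Each group therefore sits next to an atom that gains one bond and loses another.

Each product has its ring on S2, and C4 is now a carbonyl carbon, double-bonded to O9 and flanked by S2 and the methyl-bearing sulfur.

For either member a barrier is the height above the reactant at its lowest located minimum; one set of geometries, from B3LYP-D3(BJ)/def2-SVP, serves both kinds of energy, and the harmonic frequencies come from there too; a gap is called only where it is larger than 1.0 kcal/mol; the level B3LYP-D3(BJ)/def2-SVP and the gas phase apply to every barrier here; a free energy here means 298.15 K and an ideal gas at 1 atm for every molecule.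

The 3-cyanophenyl member's barrier stands at 40.1 kcal/mol and the methoxy member's at 41.5 kcal/mol in electronic energy; the gap is 1.4 kcal/mol, and the lower barrier is the 3-cyanophenyl member's.

In free energy the barrier is 38.9 kcal/mol for the 3-cyanophenyl member and 40.6 kcal/mol for the methoxy member, a gap of 1.7 kcal/mol with the 3-cyanophenyl member as the lower.

From electronic energy to free energy the 3-cyanophenyl member's barrier moves by -1.2 kcal/mol and the methoxy member's by -0.9 kcal/mol; the gap between the two, counted as the methoxy member's barrier less the 3-cyanophenyl member's, changes from +1.4 kcal/mol to +1.7 kcal/mol, by 0.3 kcal/mol.

Over 160 counted pairs, made of 145 reactions of this class, the sizes of the moves have these medians: 1.4 kcal/mol for a barrier, 0.3 kcal/mol for a gap; for eight of ten gaps the move is 0.5 kcal/mol or less; of the 41 pairs whose gap is called in electronic energy, the order in free energy is the same in 29, the reverse in none and too close to call in 12; this pair is among those counted.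

Should a further pair of this class come up, carry the gap over from electronic energy to free energy unchanged and allow 0.5 kcal/mol, which covers eight cases of ten; a barrier by itself moves by 1.4 kcal/mol in the median, at least twice as far as a gap (0.3 kcal/mol); the 0.5 kcal/mol comes from the spread of the gaps' moves and says nothing of the error of the harmonic treatment.

This pair's own move of the gap, 0.3 kcal/mol, lies within the 0.5 kcal/mol that covers eight cases of ten; the pair's order holds: the 3-cyanophenyl member has the lower barrier in electronic energy and in free energy.

How often such an estimate holds was counted on some computed cases of the class; for further cases it may hold less often.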